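The forecaster saw the two structures, the bonds that change, the level and the medium, and it saw no number of the calculation. The drawing in front of it was this: `C[C:5]#[N+:8][N-:7]c1ccccc1.CC(=O)O[CH:4]=[CH2:1]>>CC(=O)O[C@@H:4]1[N:7](c2ccccc2)[N:8]=[C:5](C)[CH2:1]1`. The step drawn here, read from left to right, is a 1,3-dipolar cycloaddition of a nitrile imine to an alkene. Partner A is `C[C:5]#[N+:8][N-:7]c1ccccc1`, which bears C5, N7 and N8, and partner B is `[CH2:1]=[CH:4]OC(C)=O`, which bears C1 and C4.

In partner A a methyl group stands on C5, and C5 is drawn with a triple bond to N8. N8 bears the formal positive charge, and N7 bears the formal negative charge and a phenyl group. In partner B, C4 carries the oxygen of the acetoxy group, and C1 is the methylene end of the double bond. On the right of the arrow a ring of five atoms has closed from C4, N7, N8, C5 and C1, and it carries no formal charges. Two bonds form, C5-C1 and N7-C4. C1-C4 drops to a single bond, and C5-N8 is drawn double in the ring. The ring keeps the methyl group on C5, the phenyl group on N7 and the acetoxy group on C4.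

The forecaster reasoned that the acetoxy oxygen would donate electron density into the double bond. It reasoned that C1 would become the nucleophilic end of the alkene and would attack the electrophilic dipole carbon C5. It expected C4 to wait to close the ring with N7. The forecaster argued that turning a linear, charge-separated dipole into a neutral ring would make the step strongly exothermic. It concluded that the transition state should come early, with both forming bonds still long. The forecaster judged that the phenyl group on N7 would slightly weaken the nucleophilicity of that nitrogen. It thought that the methyl group on C5 would slightly raise the barrier. The forecaster inferred from these points one figure for the barrier and one length for each of the two forming bonds.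

The calculation takes up these questions in turn, and energies come first. Unless something else is named, an energy here is an enthalpy at ωB97M-V/def2-TZVP on geometries from B3LYP-D3(BJ)/def2-SVP in the gas phase and a barrier is counted from the separated molecules. Between the two sides of the arrow the calculation puts a reaction energy of -70.3 kcal/mol between the separate, relaxed molecules of the two sides, in enthalpy at ωB97M-V/def2-TZVP//B3LYP-D3(BJ)/def2-SVP in the gas phase. The climb to the saddle point is the next question. One set of structures, the saddle point and the minima on both sides as optimised at B3LYP-D3(BJ)/def2-SVP, gives a barrier in enthalpy above the separated molecules in the gas phase of 10.8 kcal/mol at B3LYP/6-31G(d), 3.4 kcal/mol at B3LYP-D3(BJ)/def2-TZVP, 6.0 kcal/mol at M06-2X/def2-TZVP and 4.6 kcal/mol at ωB97M-V/def2-TZVP. The blind forecast of 13.0 kcal/mol for the barrier in enthalpy above the separated molecules at ωB97M-V/def2-TZVP//B3LYP-D3(BJ)/def2-SVP in the gas phase turned out 8.4 kcal/mol too high.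

The saddle point can then be split into its two partners, in a separate analysis in electronic energy. The electronic distortion energy of partner B at B3LYP-D3(BJ)/def2-SVP in the gas phase, 5.7 kcal/mol, is smaller than that of partner A, 10.4 kcal/mol. The same analysis gives an electronic interaction energy of -16.8 kcal/mol between the two distorted partners at the transition state at B3LYP-D3(BJ)/def2-SVP in the gas phase.

The geometry comes next. The finished ring marks the end point, with C5-C1 at 1.51 Å at the product end of the path and N7-C4 at 1.44 Å. The optimised saddle point has C5-C1 at 2.28 Å at the transition state. The forecast of 2.20 Å for C5-C1 turned out 0.08 Å too short, which counts as a hit. On the nitrogen side of the new ring, the saddle point has N7-C4 at 2.53 Å. The forecast of 2.55 Å for N7-C4 turned out 0.02 Å too long, which counts as a hit.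

Bond orders come next, and the charges are IAO charges and the bond orders are of Wiberg's kind, in the IAO basis, at B3LYP-D3(BJ)/def2-SVP. Along the path the bonds change in one stage, with a synchronicity of 0.76 at the transition state. The two forming bonds carry a bond order of 0.25 for C5-C1 at the transition state and a bond order of 0.16 for N7-C4. The bonds that the partners bring with them stand at a bond order of 2.15 for C5-N8, a bond order of 1.65 for C1-C4 and a bond order of 1.34 for N8-N7. C5-C1 has covered 25% of the way to its product bond order, and N7-C4 has covered 16% of the way to its product bond order. On average the two forming bonds stand at 21% of their change in bond order. On the position of the saddle point along the path, the blind forecast that the transition state would be early holds: this is an early transition state.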